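The forecaster could see the two drawn reactants, the drawn product and the list of bonds that change, and it saw nothing of any energy, length or bond order. What stands on the page is this: partner A is `[H][H]`, which bears Ha and Hb, and partner B is `[H]/[N:9]=[CH:7]/[C:8]#[C:5]N`, which bears C5, C7, C8 and N9. The labelled reaction is `[H][H].[H]/[N:9]=[CH:7]/[C:8]#[C:5]N>>N[CH:5]=[C:8]=[CH:7][NH2:9]`. In partner B an amino group sits on C5, C5 is tied to C8 by a triple bond, C8 is joined to C7, and C7 carries the imine nitrogen N9. The two hydrogen atoms of partner A go to the two ends of that chain. C5-Ha forms and N9-Hb forms, while Hb-Ha breaks. As drawn, N9-C7 drops to a single bond, C7-C8 rises to a double bond, and the triple bond of the chain is drawn as a double bond in the product `NC=C=CN`. The reacting atoms form a ring of six atoms at the transition state.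

From these drawings the forecaster reasoned toward a barrier. It reasoned that the bond between the two hydrogen atoms is strong and nonpolar and would have to be stretched before the new bonds give anything back. The forecaster thought that the amino group pushes into the chain while the imine nitrogen pulls at the other end. N9 should then take up Hb like a proton, and C5 should take up Ha like a hydride. The forecaster expected this polarisation to take something off the barrier of a plain hydrocarbon chain. It also reasoned that the allene product would offer little driving force, and it expected the barrier to stay high for that reason.

On the geometry, the forecaster pictured the bond in partner A as stretched past its resting length at the saddle point. The new bond to carbon should still be long there. The forecaster judged the breaking bond and the forming bonds to stand midway in their change, so it expected a transition state in the middle of the path.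

Now to the calculation, beginning with the geometry. The path has a single stage. The bond to follow at the start is the one inside partner A, and the optimised path has Hb-Ha measuring 0.77 Å at the reactant end of the path. At the saddle point the same bond appears as Hb-Ha measuring 0.95 Å at the transition state. The forecast of 1.05 Å for Hb-Ha was 0.10 Å too long, which counts as a hit. Next comes the carbon end of the chain, where the saddle point shows C5-Ha measuring 1.65 Å, to be set beside C5-Ha measuring 1.10 Å at the product end of the path. For this carbon-hydrogen distance, the blind forecast of 1.55 Å for C5-Ha at the transition state was 0.10 Å too short, which counts as a hit. At the nitrogen end the optimised structure has N9-Hb measuring 1.44 Å.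

The energy question is what the climb costs and where the cost sits. A word on conventions is needed here: barriers are counted from the separated molecules; unless something else is named they are given in electronic energy, in the gas phase, at ωB97M-V/def2-TZVP//B3LYP-D3(BJ)/def2-SVP. Splitting the climb into the bending of each partner and what the two give each other, the 10.0 kcal/mol of electronic energy to distort partner A, the 28.7 kcal/mol of electronic energy to distort partner B and the electronic interaction energy of -5.4 kcal/mol between them add up to the barrier of 33.3 kcal/mol in electronic energy above the separated molecules at B3LYP-D3(BJ)/def2-SVP in the gas phase. Between the two partners, the electronic distortion energy of partner B at B3LYP-D3(BJ)/def2-SVP in the gas phase, 28.7 kcal/mol, is larger than that of partner A, 10.0 kcal/mol. A second functional on the same geometry gives a barrier in electronic energy above the separated molecules at M06-2X/def2-TZVP//B3LYP-D3(BJ)/def2-SVP in the gas phase that comes to 42.0 kcal/mol. The reference value of this account is a barrier in electronic energy above the separated molecules at ωB97M-V/def2-TZVP//B3LYP-D3(BJ)/def2-SVP in the gas phase that comes to 39.7 kcal/mol. As to the height of the climb, the blind forecast of 38.0 kcal/mol for the barrier in electronic energy above the separated molecules at ωB97M-V/def2-TZVP//B3LYP-D3(BJ)/def2-SVP in the gas phase was 1.7 kcal/mol too low, which counts as a hit.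

What remains is how far the bonds have come at the saddle point. For that, by bond order is meant the Wiberg bond order in the IAO basis, by charge the IAO charge, at B3LYP-D3(BJ)/def2-SVP. Among the three bonds to hydrogen, Hb-Ha has covered 46% of the way to its product bond order at the transition state, and N9-Hb has covered 39% of the way to its product bond order. At the carbon end, C5-Ha has covered 32% of the way to its product bond order. The chain itself shows a bond order of 1.64 for N9-C7, a bond order of 1.27 for C7-C8 and a bond order of 2.20 for C5-C8. Over the bonds to hydrogen, on average the three forming and breaking bonds stand at 39% of their change in bond order. On where the saddle point lies along the path, the blind forecast that the transition state would be central does not hold: the transition state is early.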